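The bonds that have to be broken in `O=[C:8]1[CH2:5][C@@:4](c2ccoc2)(C(F)(F)F)[O:2]1>>O=[C:8]=[CH2:5].FC(F)(F)[C:4](c1ccoc1)=[O:2]` are C5-C4 and O2-C8. The step drawn here, read from left to right, is a [2+2] cycloreversion of a beta-lactone to a ketene and a carbonyl compound.

The reactant `O=[C:8]1[CH2:5][C@@:4](c2ccoc2)(C(F)(F)F)[O:2]1` holds a four-membered ring, and its atoms run in the sequence C8, C5, C4, O2, with O2 bonded back to C8. C8 is the carbonyl carbon of the lactone: it bears the exocyclic oxygen and, within the ring, C5 and O2. C5 is a methylene carbon with two hydrogens. C4 carries no hydrogen. Its four neighbours are C5, O2, a trifluoromethyl group and a furan ring, and these four all differ. C4 is the one stereocentre of the molecule, drawn with a defined configuration. The furan ring is joined to C4 through a ring carbon that has no bond to the furan oxygen. None of the bonds within the furan ring or the trifluoromethyl group stands among those that change, and both groups stay on C4.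

C5-C4 breaks and O2-C8 breaks. These two ring bonds share no atom, and no pair of atoms that was unbonded in the reactant becomes bonded. The ring is lost and two separate molecules result. In the ketene `[CH2:5]=[C:8]=O`, C5-C8 rises to a double bond, and C8 bears two double bonds, one to C5 and one to its oxygen. In the ketone `[O:2]=[C:4](c1ccoc1)C(F)(F)F`, C4-O2 rises to a double bond, and C4, its stereocentre gone, bears three neighbours: O2, the trifluoromethyl group and the furan ring.

In this class one molecule passes through the saddle point; level, geometries and harmonic frequencies: B3LYP-D3(BJ)/def2-SVP; an ideal gas, 298.15 K, 1 atm; barriers count from the reactant at its lowest located minimum. A Gibbs free energy of activation adds to the electronic barrier the changes in zero-point energy, thermal enthalpy and, times minus the temperature, entropy. In electronic energy 50.8 kcal/mol, in free energy 47.9 kcal/mol: this reaction's correction comes to -2.9 kcal/mol. The entropy term alone comes to -0.5 kcal/mol: a single molecule keeps its translation and nearly all its rotation on the way to the saddle point. 166 reactions counted for the class: a median correction of -3.4 kcal/mol, four in five between -4.2 kcal/mol and -2.7 kcal/mol; here it lies inside that range. What to try on a further reaction of the class: take off 3.4 kcal/mol, allow a margin of 0.8 kcal/mol; at least four cases in five stayed inside that. 50.8 kcal/mol less 3.4 kcal/mol leaves 47.4 kcal/mol; computed: 47.9 kcal/mol; the gap, 0.5 kcal/mol, lies inside the margin.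

How often such an estimate holds was counted on some computed cases of the class; for further cases it may hold less often.

With the geometries unchanged, a better level, ωB97M-V/def2-TZVP, gives this step an electronic barrier of 58.0 kcal/mol.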